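`Br[C:1]#[N+:3][O-:7].C[C:5]1=[CH:2]CCCC1=O>>C[C@@:5]12C(=O)CCC[C@@H:2]1[O:7][N:3]=[C:1]2Br`

`Br[C:1]#[N+:3][O-:7].O=C1CCC[CH:2]=[C:5]1F>>O=C1CCC[C@H:2]2[O:7][N:3]=[C:1](Br)[C@@:5]12F`

Read from left to right, both reactions drawn here are of one class: each is a 1,3-dipolar cycloaddition of a nitrile oxide to an alkene.

One group separates the two structures: the methyl member carries a methyl group on C5 where the fluoro member carries a fluoro group, and every other atom is drawn alike. Each reaction joins two partners. The first is the same in both members, a nitrile oxide in which C1 bears the bromine, N3 carries the formal positive charge and O7 the formal negative charge. The second is a six-membered ring ketone with a carbon-carbon double bond between C5 and C2; C5 is bonded directly to the ketone carbon, and C2 bears one hydrogen. In both members two bonds form: C1-C5 joins the carbon of the nitrile oxide to one end of the double bond, and O7-C2 joins its oxygen to the other end. No bond breaks as drawn. C5-C2 drops to a single bond, and C1-N3 drops to a double bond. The varied group therefore sits on an atom that gains a bond, and one bond away from C2, the other ring atom that gains one. Each product has two fused rings: the six-membered ring retains its ketone and shares C5-C2 with a new five-membered ring of O7, N3, C1, C5 and C2. Bromine remains on C1, and C5 now bears no hydrogen and holds the methyl or fluoro group alongside C1, C2 and the ketone carbon.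

Both levels are asked on one set of geometries, optimised at B3LYP-D3(BJ)/def2-SVP; a barrier means, for both members, the height above the separated molecules; the kind of energy and the medium stay the same throughout: electronic energy, in the gas phase; no lower barrier is named where the two lie within 1.0 kcal/mol.

At B3LYP/def2-SVP, the methyl member has a barrier of 13.9 kcal/mol and the fluoro member one of 14.2 kcal/mol; at 0.3 kcal/mol apart the two are too close to call.

For the methyl member the barrier at B3LYP-D3(BJ)/def2-SVP is 3.9 kcal/mol, for the fluoro member it is 5.5 kcal/mol: the two lie 1.6 kcal/mol apart, and the methyl member has the lower barrier.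

Between B3LYP/def2-SVP and B3LYP-D3(BJ)/def2-SVP the two barriers move by -10.0 kcal/mol (the methyl member) and -8.7 kcal/mol (the fluoro member); the gap, the fluoro member's barrier less the methyl member's, goes from +0.3 kcal/mol to +1.6 kcal/mol: a move of 1.3 kcal/mol.

Over 781 counted pairs, made of 884 reactions of this class, the same change of level moves a barrier by 7.6 kcal/mol in the median and a pair's gap by 0.5 kcal/mol, sizes without sign; eight of ten gaps move by 1.2 kcal/mol or less; 420 of the pairs have a gap that is called at B3LYP/def2-SVP: at B3LYP-D3(BJ)/def2-SVP the order is kept in 353 of these, turned round in 8 and too close to call in 59; the count holds this pair too.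

Turning to a further pair of the class, what the gap is at B3LYP/def2-SVP serves as the estimate at B3LYP-D3(BJ)/def2-SVP, and 1.2 kcal/mol is what eight of ten keep within; a single barrier is another matter: its median move, 7.6 kcal/mol, is at least twice the gap's, 0.5 kcal/mol; none of these numbers says how accurate either level is.

This pair's gap moves by 1.3 kcal/mol, beyond the 1.2 kcal/mol that eight of ten keep; the order of the two is too close to call at B3LYP/def2-SVP and called at B3LYP-D3(BJ)/def2-SVP, with the methyl member the lower.

How often such an estimate holds was counted on some computed cases of the class; for further cases it may hold less often.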